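The bonds at issue in `C(N(c1c(cc(NCC2CCN(CC2)C(=O)OC(C)(C)C)c[c:2]1)Cl)C(c1c(ccc(Cl)c1)O)=O)[CH:8]=[CH2:5]>>N1(C(OC(C)(C)C)=O)CCC(CNc2c[c:2]3c(c(Cl)c2)N(C[C@H:8]3[CH2:5])C(=O)c2cc(ccc2O)Cl)CC1` are C8-C2 and C5-C8. C8-C2 has to form, joining the radical carbon C2 of the aryl ring to C8, the inner alkene carbon of the allyl group. Nothing is drawn as breaking outright: C5-C8 falls to a single bond, and in the product the unpaired electron stands on the terminal carbon C5, while C8 is a stereocentre.

In kind, the step is a five-membered ring closure by an aryl radical onto an allyl group.

The surroundings of the reacting atoms can be read off the drawing. C2 is bonded to the ring carbon that bears the amide nitrogen, and the other ring neighbour of that carbon carries a chlorine atom. The amide nitrogen holds the allyl group and a benzoyl group with hydroxy and chloro substituents. One ring carbon separates C2 from the carbon bearing the secondary amine, which links the aryl ring through a methylene group to the protected piperidine.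

How close do C8 and C2 stand at the saddle point, and how does C5-C8 compare there with its length on either side? The calculation finds C5-C8 at 1.32 Å at the path's reactant end. Across the new contact, the computed structure has C8-C2 measuring 2.27 Å in the transition state, beside C5-C8 of length 1.35 Å at the saddle. The closed ring has C8-C2 at 1.52 Å at the path's product end and C5-C8 at 1.48 Å at the product end of the path.

How high does the barrier lie, and where does the step finish? For the energies, gas-phase electronic energy is meant, measured from the starting minimum. A neural network potential named OrbMol v2 provided both geometries and energies. The ring closure has a 5.7 kcal/mol barrier. The step finishes with a reaction energy of -29.4 kcal/mol, from one end of the path to the other. A single initial conformer stands behind the barrier. The potential aims to copy ωB97M-V with def2-TZVPD.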